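Given `CN(C)[c:3]1nc[cH:9][n:8][n:1]1.c1coc(C[C:4]#[CH:7])n1>>CN(C)[c:3]1nc[cH:9][c:4](Cc2ncco2)[cH:7]1.[N:8]#[N:1]`, which bonds have to change, and how far apart do two calculations put its barrier?

Start with the bonds: C3-C7 and C9-C4 have to form, and C3-N1 and N8-C9 have to break.

As drawn, from left to right, this step is a Diels-Alder reaction of a triazine or pyridazine with an alkyne in which dinitrogen leaves in the same kinetic step.

From the saddle point the path followed at this level leads down to the aromatic ring and dinitrogen and passes the bicyclic adduct's geometry without stopping at a minimum.

One reactant is a six-membered ring of three carbons and three nitrogens, a triazine. C3 bears a dimethylamino group and is bonded to N1 and to the unlabelled ring nitrogen. C9 bears a hydrogen and is bonded to N8 and to the unlabelled ring carbon. N1 and N8 are neighbours in the ring.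

The other reactant is a terminal alkyne, with C7-C4 as its triple bond. C7 bears a hydrogen. C4 bears a methylene group, and that methylene links to the carbon between the oxygen and the nitrogen of an oxazole ring.

The new ring is a pyridine, six-membered with one nitrogen, and C7-C4 is one of its ring bonds. In it, C3 bears C7 beside its dimethylamino group, C9 bears C4 beside its hydrogen, C4 bears the methylene group that carries the oxazole, and C7 bears its hydrogen. N1 and N8 leave as dinitrogen, drawn with a triple bond between them.

Gas phase, electronic energies, barriers from the separated molecules; the geometries come from B3LYP-D3(BJ)/def2-SVP.

26.4 kcal/mol at M06-2X/def2-TZVP, 25.1 kcal/mol at ωB97M-V/def2-TZVP: this step's barrier moves by -1.3 kcal/mol between the two.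

That move has a median of -0.5 kcal/mol in its class (296 steps computed alike) and runs from -1.0 kcal/mol to -0.1 kcal/mol in eight of ten: this step lies under the lower end of that span.

Little comes from the class's median move, -0.5 kcal/mol, so look to the allowance; take what M06-2X/def2-TZVP gives for the barrier of a next step computed alike, add the class's median, and the result estimates the ωB97M-V/def2-TZVP barrier within an allowance of 0.5 kcal/mol: no fewer than eight of ten counted steps lay within the allowance.

By themselves this step's two barriers differ by 1.3 kcal/mol; after the median is added the sum, 25.9 kcal/mol, stands 0.8 kcal/mol away, outside the allowance.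

This step is itself among the 296 steps counted.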